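Notes on what sits at the reacting atoms in `O=[C:1]=[CH2:3].C[Si](C)(C)[CH:8]=[C:4]=O>>C[Si](C)(C)[C@@H:8]1[C:1](=O)[CH2:3][C:4]1=O`. C3 carries two hydrogens, C8 carries one hydrogen and a trimethylsilyl group, and C1 and C4 each carry one doubly bonded oxygen and no hydrogen. The step drawn here, read from left to right, is a [2+2] cycloaddition of two ketenes to a cyclobutane-1,3-dione.

The left side has two separate molecules. One is `[CH2:3]=[C:1]=O`, the unsubstituted ketene, with C3 as its methylene end and C1 as its carbonyl carbon. The other is `C[Si](C)(C)[CH:8]=[C:4]=O`, the silylated ketene, with C8 as its silicon-bearing end and C4 as its carbonyl carbon. The right side has one molecule, `C[Si](C)(C)[CH:8]1[C:1](=O)[CH2:3][C:4]1=O`. Its ring has four members, all of them carbon. Two bonds form. C3-C4 is new and joins the methylene end of the unsubstituted ketene to the carbonyl carbon of the silylated ketene. C1-C8 is new as well and joins the carbonyl carbon of the unsubstituted ketene to the silicon-bearing end of its partner. C3-C1 drops to a single bond, and C8-C4 drops to a single bond. In the product, C1 and C4 are ketone carbons, linked through C3 on one side of the ring and through C8 on the other.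

The two levels differ in how the energy is computed, not in the structures: the geometries are those of B3LYP-D3(BJ)/def2-SVP; electronic energies in the gas phase are used throughout; by reaction energy is meant the difference between the separate, relaxed molecules of the two sides. From B3LYP/def2-SVP to B3LYP-D3(BJ)/def2-SVP this step's reaction energy goes from -17.5 kcal/mol to -23.9 kcal/mol, a shift of -6.4 kcal/mol. In this class, with 52 steps counted, the median shift is -7.3 kcal/mol, with eight of ten between -7.9 kcal/mol and -5.2 kcal/mol; not among those counted, this step lies inside that span. With a further step of this class in hand, the reaction energy at B3LYP-D3(BJ)/def2-SVP is estimated as the one at B3LYP/def2-SVP less 7.3 kcal/mol, usually to within 2.1 kcal/mol, as far as that span reaches from the median; such a margin covers the move from one level to the other and says nothing of the error left at the second. Applied to this step, the rule turns -17.5 kcal/mol into -24.8 kcal/mol (less 7.3 kcal/mol), where B3LYP-D3(BJ)/def2-SVP gives -23.9 kcal/mol; the difference, 0.9 kcal/mol, is inside the margin.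

How often such an estimate holds was counted on some computed cases of the class; for further cases it may hold less often.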